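`Clc1ccc([N:2]=[N+:6]=[N-:3])cc1.Fc1cc(F)cc([C:9]#[N:4])c1`

Student: What happens to this ring-forming reaction with the nitrile if the 4-chlorophenyl group on the azide is replaced by an isopropyl group?

Tutor: Let us begin with that one change, the group on N2. The 4-chlorophenyl azide `[N-]=[N+]=Nc1ccc(Cl)cc1` gives way to the isopropyl azide `CC(C)N=[N+]=[N-]`, and the partner in both reactions is the nitrile `N#Cc1cc(F)cc(F)c1`. Here is the first reaction with its atoms labelled: `Clc1ccc([N:2]=[N+:6]=[N-:3])cc1.Fc1cc(F)cc([C:9]#[N:4])c1>>Fc1cc(F)cc(-[c:9]2[n:2](-c3ccc(Cl)cc3)[n:6][n:3][n:4]2)c1`. The second carries the same labels: `CC(C)[N:2]=[N+:6]=[N-:3].Fc1cc(F)cc([C:9]#[N:4])c1>>CC(C)[n:2]1[n:6][n:3][n:4][c:9]1-c1cc(F)cc(F)c1`. N2 is the azide nitrogen that bears the group, N6 is the central nitrogen and N3 the terminal one. C9 and N4 are the carbon and nitrogen of the cyano group. Two bonds form, N2-C9 and N3-N4. Follow the new ring round: N2, N6, N3, N4, C9, and back to N2. That ring has five atoms. The varied group therefore stands directly on an atom that gains a bond, and the difluorophenyl ring on C9 is common to both reactions.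

This leaves several questions open. What happens to the barrier? How far has each new bond come at the transition state? Where does charge sit on the atoms that gain bonds? Where does the step end?

Let us start with the energies. Unless something else is named, an energy here is an electronic energy at ωB97M-V/def2-TZVP on geometries from B3LYP-D3(BJ)/def2-SVP in the gas phase and a barrier is counted from the separated molecules. In the calculation, going from the 4-chlorophenyl member to the isopropyl member lowers the barrier in electronic energy above the separated molecules at ωB97M-V/def2-TZVP//B3LYP-D3(BJ)/def2-SVP in the gas phase by 1.9 kcal/mol, from 25.5 kcal/mol to 23.6 kcal/mol.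

Now look at each transition state. Charges are IAO charges and bond orders are Wiberg bond orders in the IAO basis, at B3LYP-D3(BJ)/def2-SVP. For its place along the path, the transition state is early in both members. The next bond to ask about is N2-C9, at the atom bearing the group. Then comes N3-N4, at the terminal nitrogen. The calculation finds that at the transition state of the 4-chlorophenyl member, N2-C9 and N3-N4 are about equally far along. Setting the two structures side by side, the two members are about the same in the share of its change in bond order that N2-C9 has made, the share of its change in bond order that N3-N4 has made, the charge on N3 and the charge on C9, all at the transition state.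

What remains is the charge on the other two nitrogens that gain bonds. Take the atom carrying the group: the optimised structures have N2 with a charge of -0.17 e at the transition state of the 4-chlorophenyl member and N2 with a charge of -0.19 e at the transition state of the isopropyl member. Across the ring, at the nitrile nitrogen, the charge on N4 at the transition state of the isopropyl member, -0.27 e, is more negative than that at the transition state of the 4-chlorophenyl member, -0.24 e.

Next, where does the step end? Each path finishes at the closed ring, `Fc1cc(F)cc(-c2nnnn2-c2ccc(Cl)cc2)c1` on one side and `CC(C)n1nnnc1-c1cc(F)cc(F)c1` on the other. Comparing the two ends, the calculation has it that the reaction energy in electronic energy between the separate, relaxed molecules of the two sides at ωB97M-V/def2-TZVP//B3LYP-D3(BJ)/def2-SVP in the gas phase for the isopropyl member, -34.7 kcal/mol, is lower than that for the 4-chlorophenyl member, -30.8 kcal/mol.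

One question is left: how far does the effect on the barrier hang on the method? For comparison, the barrier in electronic energy above the separated molecules at B3LYP-D3(BJ)/def2-SVP in the gas phase for the 4-chlorophenyl member, 21.1 kcal/mol, is higher than that for the isopropyl member, 19.0 kcal/mol.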